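The reaction is `[NH:3]=[CH2:1].C=[CH:7][CH:8](N)[OH:5]>>C=[CH:7][CH2:1][NH2:3].N[CH:8]=[O:5]`. Two bonds have to be made, C1-C7 and N3-H5, and two have to be broken, C7-C8 and H5-O5. C8-O5 rises to a double bond, and C1-N3 drops to a single bond. What do the drawn structures tell us before any energy is known? C8 carries the amino group, the hydroxyl oxygen O5 and the vinyl group through C7. H5 passes from O5 to N3, and C7 passes from C8 to C1. The carbon-carbon double bond at C7 is drawn on both sides.

At the saddle point the reacting atoms C7, C1, N3, H5, O5 and C8 form a ring of six atoms. That saddle point and the minima on both sides were optimised at B3LYP-D3(BJ)/def2-SVP, and every other level here is a single point on those geometries. A sceptic asks what a barrier quoted for this step is worth when its level goes unnamed. How high is the barrier at each level? How far apart do the levels put it? Energies are given in electronic energy at B3LYP-D3(BJ)/def2-SVP in the gas phase, unless something else is named, and a barrier is counted from the separated molecules.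

What has to be known next is what each change of level does to the barrier. Set against B3LYP-D3(BJ)/def2-SVP, B3LYP/def2-SVP//B3LYP-D3(BJ)/def2-SVP raises the barrier, counted from the separated molecules, by 5.5 kcal/mol, both in electronic energy in the gas phase. Two levels on another basis set remain, and each needs its own check. Set against B3LYP-D3(BJ)/def2-SVP, M06-2X/def2-TZVP//B3LYP-D3(BJ)/def2-SVP raises the barrier, counted from the separated molecules, by 10.4 kcal/mol, both in electronic energy in the gas phase. One level is left to check. Set against B3LYP-D3(BJ)/def2-SVP, ωB97M-V/def2-TZVP//B3LYP-D3(BJ)/def2-SVP raises the barrier, counted from the separated molecules, by 11.9 kcal/mol, both in electronic energy in the gas phase.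

A shift leaves the height itself open. What are the barriers themselves? Keeping the structures of the saddle point and of the minima on both sides as B3LYP-D3(BJ)/def2-SVP gave them, the barrier in electronic energy above the separated molecules in the gas phase is 36.8 kcal/mol at B3LYP-D3(BJ)/def2-SVP, 42.2 kcal/mol at B3LYP/def2-SVP, 47.2 kcal/mol at M06-2X/def2-TZVP and 48.7 kcal/mol at ωB97M-V/def2-TZVP.

One question remains: what energy separates the two sides of the reaction once all four molecules are relaxed and apart? The calculation gives the step a -27.3 kcal/mol reaction energy in electronic energy between the separate, relaxed molecules of the two sides at B3LYP-D3(BJ)/def2-SVP in the gas phase. Beside it stands a -27.7 kcal/mol reaction energy in electronic energy between the separate, relaxed molecules of the two sides at B3LYP/def2-SVP//B3LYP-D3(BJ)/def2-SVP in the gas phase. Then come a -23.7 kcal/mol reaction energy in electronic energy between the separate, relaxed molecules of the two sides at M06-2X/def2-TZVP//B3LYP-D3(BJ)/def2-SVP in the gas phase and a -24.3 kcal/mol reaction energy in electronic energy between the separate, relaxed molecules of the two sides at ωB97M-V/def2-TZVP//B3LYP-D3(BJ)/def2-SVP in the gas phase.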